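The question is how high the barrier of the step `FC(F)[CH2:8][OH:3].N#Cc1ccc([C:2](C(F)F)=[O:1])cc1>>FC(F)[CH:8]=[O:3].N#Cc1ccc([C@H:2](C(F)F)[OH:1])cc1` lies, and what its transition state looks like.

The forecaster reasoned that the substituents on the two molecules would work in opposite directions. As drawn, from left to right, this step is an uncatalysed transfer of two hydrogens from an alcohol to a carbonyl group. Partner A is `[OH:3][CH2:8]C(F)F`, which bears O3, H3, C8 and H8, and partner B is `N#Cc1ccc([C:2](=[O:1])C(F)F)cc1`, which bears O1 and C2. Both C8 and C2 bear a difluoromethyl group, and C2 also bears the ring with the cyano group. As drawn, H8-C2 and H3-O1 form while H8-C8 and O3-H3 break; C8-O3 rises to a double bond and C2-O1 drops to a single bond.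

The forecaster reasoned that C2 should be a willing hydride acceptor. It thought that the difluoromethyl group and the cyano-substituted ring would pull electron density away from that carbon. The forecaster judged partner A to be a poor hydride donor, because the difluoromethyl group on C8 would withdraw electron density from H8-C8. The forecaster expected the two effects to roughly cancel, and it concluded that the transition state should sit near the middle of the path. The forecaster argued that no metal or strong acid would be there to polarise the carbonyl group. It reasoned that the cyclic array would force a bent hydrogen transfer, and that both points would push the barrier up. It expected the activated partner B to pull the barrier slightly down. The forecaster pictured H8 roughly shared between C8 and C2. It expected H3 to stay closer to O3 than to O1.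

Now to the calculation, beginning with the geometry. The saddle point has a single imaginary frequency of 1402i cm-1. On the side of H8, the path starts with H8-C8 at 1.11 Å at the reactant end of the path and reaches H8-C8 at 1.33 Å at the transition state. The forecast of 1.35 Å for H8-C8 came out 0.02 Å too long, which counts as a hit. The receiving carbon shows H8-C2 at 1.36 Å, on the way to H8-C2 at 1.11 Å at the product end of the path. On the side of H3, the path opens with O3-H3 at 0.98 Å at the reactant end of the path and arrives at O3-H3 at 1.25 Å at the transition state. The forecast of 1.15 Å for O3-H3 came out 0.10 Å too short, which counts as a hit. The receiving oxygen shows H3-O1 at 1.15 Å, and the path closes with H3-O1 at 0.97 Å at the product end of the path. The forecast that H3 would stay closer to O3 than to O1 at the transition state does not hold.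

Which atoms carry the motion over the saddle point? O3-H3 makes up 31% of the stretching of the four forming and breaking bonds in the imaginary mode, and H3-O1 makes up 27% of the stretching of the four forming and breaking bonds in the imaginary mode. On the carbon side, H8-C2 makes up 22% of the stretching of the four forming and breaking bonds in the imaginary mode, and H8-C8 makes up 20% of the stretching of the four forming and breaking bonds in the imaginary mode.

The next question is how far each bond has come. Charges are IAO charges and bond orders are Wiberg bond orders in the IAO basis, at B3LYP-D3(BJ)/def2-SVP. The bond order of H8-C8 at the transition state, 0.47, is larger than that of O3-H3, 0.38. The bond order of H8-C2 at the transition state, 0.44, and that of H3-O1, 0.49, are about the same. Between the heavy atoms the saddle point has C8-O3 with a bond order of 1.35 at the transition state and C2-O1 with a bond order of 1.27. For the migrating carbon-side hydrogen, H8-C8 has covered 50% of the way to its product bond order, and H8-C2 has covered 48% of the way to its product bond order. For the oxygen-side hydrogen, O3-H3 has covered 55% of the way to its product bond order, and H3-O1 has covered 56% of the way to its product bond order. Along the path the bonds change in one stage. Across the whole set, the four forming and breaking bonds have made 52% of their change in bond order on average at the transition state, with a synchronicity of 0.96 at the transition state. The blind forecast that the transition state would be central holds: this is a central transition state.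

What remains before the energies is the charge that passes between the molecules. Two frontier-orbital pairings join them. The gap from the HOMO of partner B to the LUMO of partner A at B3LYP-D3(BJ)/def2-SVP, 9.3 eV, is larger than the gap from the HOMO of partner A to the LUMO of partner B at B3LYP-D3(BJ)/def2-SVP, 4.9 eV. Partner A has given up 0.19 e of charge at the transition state, and partner B has taken up 0.19 e of charge at the transition state.

The last question is the height of the barrier itself. The setting, unless another is named: electronic energy, ωB97M-V/def2-TZVP//B3LYP-D3(BJ)/def2-SVP, the gas phase, with a barrier measured from the separated molecules. Bringing each molecule to its saddle-point geometry has a price: the electronic distortion energy of partner A at B3LYP-D3(BJ)/def2-SVP in the gas phase, 55.7 kcal/mol, is larger than that of partner B, 15.2 kcal/mol. Against that price stands an electronic interaction energy of -48.4 kcal/mol between the two distorted partners at the transition state at B3LYP-D3(BJ)/def2-SVP in the gas phase. For the step as a whole the calculation gives a 5.0 kcal/mol reaction energy in electronic energy between the separate, relaxed molecules of the two sides at ωB97M-V/def2-TZVP//B3LYP-D3(BJ)/def2-SVP in the gas phase. For the saddle point, one set of structures, the saddle point and the minima on both sides as optimised at B3LYP-D3(BJ)/def2-SVP, gives a barrier in electronic energy above the separated molecules in the gas phase of 22.5 kcal/mol at B3LYP-D3(BJ)/def2-SVP, 26.3 kcal/mol at B3LYP-D3(BJ)/6-31G(d), 26.2 kcal/mol at ωB97X-D/def2-SVP, 32.6 kcal/mol at ωB97X-D/def2-TZVP and 33.0 kcal/mol at ωB97M-V/def2-TZVP. The blind forecast of 34.0 kcal/mol for the barrier in electronic energy above the separated molecules at ωB97M-V/def2-TZVP//B3LYP-D3(BJ)/def2-SVP in the gas phase came out 1.0 kcal/mol too high, which counts as a hit.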